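The structures `O=[C:5]1[CH:1]=[C:7](F)[C@@H:8]1F>>O=[C:5]=[CH:1]/[C:7](F)=[CH:8]\F` place one fluorine atom on C7, another on the neighbouring carbon C8, and a carbonyl oxygen on C5, which is bonded to both C8 and C1. As drawn, from left to right, this step is an electrocyclic ring opening of a cyclobutenone to a vinylketene.

The reactant `O=[C:5]1[CH:1]=[C:7](F)[C@@H:8]1F` is a four-membered carbocycle whose ring runs C5, C1, C7, C8 and back to C5. C5 is the carbonyl carbon and bears no hydrogen. C1 bears one hydrogen and stands between C5 and C7, joined to C7 by the one carbon-carbon double bond of the ring. C7 bears fluorine and no hydrogen. C8 is the saturated ring carbon: it bears one hydrogen and one fluorine, is drawn as a stereocentre, and links the fluorinated alkene carbon C7 to the carbonyl carbon C5. The oxygen on C5, the hydrogen on C1, and the hydrogen and fluorine on C8 all stay on the atoms that carry them in the reactant, as does the fluorine on C7.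

Four bonds change, all of them between ring carbons. C5-C8 breaks, and this is the one bond that is lost outright. C5-C1 rises to a double bond, C7-C8 rises to a double bond, and C1-C7 drops to a single bond.

The product `O=[C:5]=[CH:1]/[C:7](F)=[CH:8]\F` is an open chain with no ring. Its new feature at one end is the ketene unit, in which C5 bears the oxygen and C1 through two double bonds. At the other end, C8 is now a terminal alkene carbon, double-bonded to C7, and it is drawn with its fluorine on the same side of that double bond as C1.

In this class one molecule passes through the saddle point; level, geometries and harmonic frequencies: B3LYP-D3(BJ)/def2-SVP; an ideal gas, 298.15 K, 1 atm; barriers count from the reactant at its lowest located minimum. A Gibbs free energy of activation adds to the electronic barrier the changes in zero-point energy, thermal enthalpy and, times minus the temperature, entropy. This reaction's barrier: 29.6 kcal/mol in electronic energy, 27.9 kcal/mol in free energy; the correction is -1.7 kcal/mol. In the 606 reactions counted for this class the median correction is -1.8 kcal/mol, four in five from -2.4 kcal/mol to -1.3 kcal/mol; here it lies inside that range. Taking 1.8 kcal/mol off the electronic barrier of each of these reactions gave the one in free energy to within 0.6 kcal/mol in at least four cases in five: the margin to keep. Here: 29.6 kcal/mol less 1.8 kcal/mol leaves 27.8 kcal/mol, against 27.9 kcal/mol computed: 0.1 kcal/mol apart, inside the margin.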